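`c1cc([C:4]([CH:3]=[C:9]=[O:6])=[O:7])co1.C[CH:1]=[O:8]`

On the ketene side, the reacting carbon C9 carries O6 and is joined to C3, a carbon with one hydrogen, and C3 is joined to the ketone carbon C4, which bears O7 and a furan ring attached through a carbon one atom removed from the ring oxygen. On the aldehyde side, C1 carries a methyl group and a hydrogen and is doubly bonded to O8. The step as drawn is `c1cc([C:4]([CH:3]=[C:9]=[O:6])=[O:7])co1.C[CH:1]=[O:8]>>C[C@@H:1]1[O:7][C:4](c2ccoc2)=[CH:3][C:9](=[O:6])[O:8]1`. As drawn, from left to right, this step is a [4+2] cycloaddition of an alpha-oxoketene with a carbonyl compound to a 1,3-dioxin-4-one. The left side is two separate molecules, and the right side is the single molecule `C[C@H:1]1[O:8][C:9](=[O:6])[CH:3]=[C:4](c2ccoc2)[O:7]1`, which holds the furan ring and one new six-membered ring. Two bonds form: O7-C1 joins the ketone oxygen to the aldehyde carbon, and C9-O8 joins the ketene carbon to the aldehyde oxygen. No link between two atoms is cut outright. O7-C4 drops to a single bond, C1-O8 drops to a single bond, and C3-C9 drops to a single bond, while C4-C3 rises to a double bond. C1 now carries O7 and O8 along with its methyl group and hydrogen, and the product is drawn with one defined configuration at that carbon. C9 ends as a carbonyl carbon bearing O6 and O8, and C4 bears O7 and the furan ring. Each reaction energy is taken between the separate, relaxed molecules of the two sides; the energies are electronic, in the gas phase; both levels are run on one set of geometries, from B3LYP-D3(BJ)/def2-SVP. This step's reaction energy reads -30.2 kcal/mol at B3LYP/def2-SVP and -35.0 kcal/mol at B3LYP-D3(BJ)/def2-SVP; that is a shift of -4.8 kcal/mol. Among the 473 steps counted for this class, the shift has a median of -6.1 kcal/mol, eight of ten from -7.6 kcal/mol to -4.3 kcal/mol; this step is among those counted and lies inside that span. On a further step of the class, the reaction energy at B3LYP-D3(BJ)/def2-SVP is estimated as the one at B3LYP/def2-SVP less 6.1 kcal/mol, with a margin of 1.8 kcal/mol, that span's farthest reach from its median; the margin is on the shift between the two levels alone, not on how accurate either level is. On this step: -30.2 kcal/mol less 6.1 kcal/mol gives -36.3 kcal/mol; the value computed at B3LYP-D3(BJ)/def2-SVP is -35.0 kcal/mol, a gap of 1.3 kcal/mol, inside the margin.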